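`C[C:5]#[C:3]C.CC[S:2][OH:4]>>CC[S@@:2](/[C:3](C)=[CH:5]/C)=[O:4]`

`C[C:5]#[C:3]C.Fc1c(F)c(F)c([S:2][OH:4])c(F)c1F>>C/[CH:5]=[C:3](\C)[S@:2](c1c(F)c(F)c(F)c(F)c1F)=[O:4]`

As drawn, from left to right, either reaction is a syn addition of a sulfenic acid to an alkyne over five centres, giving the vinyl sulfoxide.

The single change between the two structures is the group on S2: an ethyl group in the ethyl member, a pentafluorophenyl group in the pentafluorophenyl member. In the ethyl member this group is attached through its methylene carbon, and in the pentafluorophenyl member through a ring carbon. The pentafluorophenyl group is a six-membered carbon ring with a fluorine atom on five of its carbons. The alkyne partner is identical in both members: a chain of four carbons with the triple bond C5-C3 between the two inner atoms, and one methyl group each on C3 and C5. The other partner is in each case a sulfenic acid, in which S2 carries the varied group and O4, and O4 carries H4. In both members two bonds form and one breaks: C5-H4 forms, C3-S2 forms, and O4-H4 breaks. C5-C3, drawn triple in the alkyne, is drawn double in the product. The sulfur-oxygen bond, drawn single in the acid, is drawn double in the product as well. The varied group sits directly on S2, an atom that gains a bond. In each vinyl sulfoxide product, C3 carries S2 and a methyl group, C5 carries the former H4 and a methyl group, and S2 carries O4 and the varied group.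

Gaps of 1.0 kcal/mol or less are left uncalled; the two barriers have one kind of zero: the separated molecules; the kind of energy and the medium stay the same throughout: electronic energy, in the gas phase; no structure is optimised anew for either level: the geometries are those of B3LYP-D3(BJ)/def2-SVP.

The ethyl member's barrier stands at 11.2 kcal/mol and the pentafluorophenyl member's at 12.9 kcal/mol at B3LYP-D3(BJ)/def2-SVP; between the two lies a gap of 1.7 kcal/mol, the ethyl member being the lower.

At ωB97M-V/def2-TZVP, the ethyl member has a barrier of 17.1 kcal/mol and the pentafluorophenyl member one of 19.2 kcal/mol; between the two lies a gap of 2.1 kcal/mol, the ethyl member being the lower.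

Going from B3LYP-D3(BJ)/def2-SVP to ωB97M-V/def2-TZVP, the barrier of the ethyl member moves by +5.9 kcal/mol, that of the pentafluorophenyl member by +6.3 kcal/mol: the gap (the pentafluorophenyl member's barrier less the ethyl member's) goes from +1.7 kcal/mol to +2.1 kcal/mol and so moves by 0.4 kcal/mol.

Across 212 counted pairs of 169 reactions in this class, 6.2 kcal/mol is the median size of a barrier's move and 0.3 kcal/mol that of a gap's; eight of ten gaps move by 0.6 kcal/mol or less; counted over the 99 pairs whose gap is called at B3LYP-D3(BJ)/def2-SVP: the same order at ωB97M-V/def2-TZVP in 91, the other order in none, too close to call in 8; this pair is one of those counted.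

For a further pair of this class, what the gap is at B3LYP-D3(BJ)/def2-SVP serves as the estimate at ωB97M-V/def2-TZVP, and 0.6 kcal/mol is what eight of ten keep within; the barriers themselves move at least twice as far: 6.2 kcal/mol in the median against 0.3 kcal/mol; these numbers leave aside how near either level comes to the truth.

This pair's own move of the gap, 0.4 kcal/mol, lies within the 0.6 kcal/mol of eight in ten; and the order stands: the lower barrier is the ethyl member's at B3LYP-D3(BJ)/def2-SVP and at ωB97M-V/def2-TZVP.

How often such an estimate holds was counted on some computed cases of the class; for further cases it may hold less often.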